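The question is what this step does to its reacting atoms and what barrier it carries: `COC(OC)[C:1]1=[CH:9][CH2:7][O:6][S@@:8](=O)[CH2:5]1>>COC(OC)[C:1]([CH:9]=[CH2:7])=[CH2:5].O=[S:8]=[O:6]`. C1 carries a dimethoxymethyl group, a carbon with one hydrogen and two methoxy groups, and this is the one substituent on the ring's carbons. Next to C1 stand C9, which bears one hydrogen and is joined to C1 by a double bond, and C5, a methylene carbon. C7 is a second methylene carbon, and it links C9 to O6. The reactant's ring has six atoms: C1, C9, C7, O6, S8 and C5. S8 links O6 to C5 and bears a further oxygen outside the ring, drawn with a double bond; the configuration at sulfur is specified in the drawing. The step drawn here, read from left to right, is a retro-hetero-Diels-Alder loss of sulfur dioxide from a sultine to a diene. Two bonds break: C5-S8 and C7-O6. No bond forms between atoms that were apart, and the other four changes are changes of order on bonds already present. C5-C1 rises to a double bond, C9-C7 rises to a double bond and O6-S8 rises to a double bond, while C1-C9 drops to a single bond. In the diene, C5 and C7 are terminal methylene carbons, and C1 still bears the dimethoxymethyl group, whose two methoxy groups stay on their carbon, which is no reacting atom. S8 leaves with O6 and the oxygen from outside the ring as sulfur dioxide. At the saddle point the reacting atoms form a ring of six atoms, and its shape is endo. Barriers from the reactant at its lowest located minimum, in electronic energy, in the gas phase, on geometries optimised at B3LYP-D3(BJ)/def2-SVP. This step's barrier is 22.4 kcal/mol at B3LYP/def2-SVP and 21.6 kcal/mol at B3LYP-D3(BJ)/def2-SVP: it moves by -0.8 kcal/mol. For that change the class's median is -0.5 kcal/mol over 96 steps computed alike; eight of ten lie between -2.0 kcal/mol and +0.1 kcal/mol; this step lies inside that span. The class's median move, -0.5 kcal/mol, is small: what counts on a next step of this class computed alike is the allowance: the barrier at B3LYP/def2-SVP with the median added came within 1.5 kcal/mol of the barrier at B3LYP-D3(BJ)/def2-SVP in eight of ten or more of these steps. This step's own sum, 21.9 kcal/mol, misses its barrier at B3LYP-D3(BJ)/def2-SVP by 0.3 kcal/mol: within the allowance; with nothing added the two barriers lie 0.8 kcal/mol apart; this step is one of the 96 steps counted.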